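Which bonds have to be made and broken in `COC[CH:4]=[CH2:6].N#Cc1cccc([C:8](=[O:1])[O:7][OH:2])c1>>COC[C@@H:4]1[CH2:6][O:2]1.N#Cc1cccc([C:8]([OH:1])=[O:7])c1`? C6-O2, C4-O2 and H2-O1 are the new bonds; O2-H2 and O2-O7 are lost.

What does each partner bring? One is an allyl ether, with C4 and C6 as the two carbons of its double bond: C6 is the methylene end, and C4 carries the methoxymethyl group. The other is a peroxy acid on a benzene ring that also bears a cyano group. Its chain runs from C8 through O7 and O2 to H2, and O1 stands on C8 as the carbonyl oxygen.

What becomes of O2? It is the outer oxygen of the peroxy unit, and it ends bound to both alkene carbons. The product `COC[C@@H:4]1[CH2:6][O:2]1` has a three-membered ring of two carbons and one oxygen, with the methoxymethyl group on one ring carbon. C6-C4 drops to a single bond.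

What becomes of the acid? H2 stays off the epoxide and ends on O1. C8-O1 drops to a single bond, and O7-C8 rises to a double bond. The product `N#Cc1cccc(C(=O)O)c1` is a carboxylic acid in which the former carbonyl oxygen is now the hydroxyl oxygen. The cyano group and the benzene ring stay as drawn.

How many steps does the drawing hold? One: all of these changes belong to the same step, which runs from the two partners to the two products.

What does it cost to pass from the alkene and the peroxy acid to the epoxide and the carboxylic acid?

No structure was relaxed in a solvent: each number there rests on single points at the gas-phase geometries and is set against the gas phase; energies are electronic, at B3LYP-D3(BJ)/def2-SVP, the barrier counted from the complex of the two partners; 0.5 kcal/mol or less counts as about the same. For this transfer of O2 the calculation finds a barrier of 17.1 kcal/mol in the gas phase.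

In the conductor-like model acetonitrile lowers the barrier by 2.5 kcal/mol and toluene lowers it by 1.4 kcal/mol. In SMD acetonitrile lowers the barrier by 1.8 kcal/mol and toluene lowers it by 0.8 kcal/mol. For acetonitrile SMD leaves the barrier 0.7 kcal/mol above the conductor-like model's, the larger of the two gaps between the models.

By charge is meant the IAO charge. As drawn, the named atoms are C4 and C6 of the alkene, O2 and O7 of the peroxy unit, C8 and O1 of the acid group, and H2 on O2; C6-O2 forms, C4-O2 forms, H2-O1 forms, O2-H2 breaks, O2-O7 breaks, C6-C4 drops to a single bond, C8-O1 drops to a single bond, and O7-C8 rises to a double bond. At the transition state the named atoms bear about as much charge, signs aside, as at the reactant end of the path. In every 100 steps computed alike whose named atoms bear about as much charge, signs aside, at the transition state, acetonitrile in the conductor-like model lowers the barrier in 46, raises it in 18 and leaves it about the same in 36: this step belongs to the 46 with the lower barrier; in SMD acetonitrile lowers this step's barrier.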